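Start with the one thing that needs no trust, the drawing: `CSc1ccc([N:4]=[N+:9]=[N-:6])cc1.CO[C:3]#[CH:2]>>CO[c:3]1[n:4](-c2ccc(SC)cc2)[n:9][n:6][cH:2]1`. Partner A is `CSc1ccc([N:4]=[N+:9]=[N-:6])cc1`, which bears N4, N6 and N9, and partner B is `[CH:2]#[C:3]OC`, which bears C2 and C3. C3 carries the methoxy group, and C2 carries only its hydrogen. N4 carries the aryl ring with its methylthio group, N6 is the bare end of the nitrogen chain, and N9 stands between them. As drawn, from left to right, this step is a 1,3-dipolar cycloaddition of an azide to an alkyne. What has to change? Two bonds form, N4-C3 and N6-C2. The product holds a ring of five atoms.

Can the drawing say which new bond gets ahead? The forecaster reasoned that the methoxy group would polarise the alkyne and give C2 the large coefficient in the high-lying occupied orbital. The forecaster argued that the accepting orbital of the azide would be concentrated on the terminal nitrogen N6. One would then expect C2 to reach for N6, with N6-C2 already short and clearly further along. The forecaster judged C3 and N4 a less complementary pair, so that their bond would stay long. For the height of the pass, the forecaster reasoned that both partners would have to bend out of their linear shapes, and that the methoxy group and the good electronic match should trim the cost.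

What has to be known next is the geometry of the saddle point. The optimised structure has lengths of 2.18 Å for N4-C3 and 2.21 Å for N6-C2 at the transition state. The forecast of 2.40 Å for N4-C3 came out 0.22 Å too long. As for the bond at the terminal nitrogen, the forecast of 2.05 Å for N6-C2 came out 0.16 Å too short. The end point of those lengths lies in the product, with N4-C3 at 1.36 Å at the product end of the path and N6-C2 at 1.36 Å.

A length still needs a scale, and bond orders supply one: charges are IAO charges and bond orders are Wiberg bond orders in the IAO basis, at B3LYP-D3(BJ)/def2-SVP. How far has each bond come? N4-C3 has covered 21% of the way to its product bond order at the transition state, and N6-C2 has covered 21% of the way to its product bond order. The bond order of N4-C3 at the transition state, 0.25, and that of N6-C2, 0.28, are about the same. Comparing the two forming bonds, the blind forecast that N6-C2 would be further along than N4-C3 at the transition state does not hold: at the transition state, N6-C2 and N4-C3 are about equally far along. The saddle point is early, and the path has a single stage.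

What of the bonds drawn as multiple ones? The carbon pair stands at a C3-C2 bond order of 2.45 at the transition state. The nitrogen chain has an N4-N9 bond order of 1.43 and an N9-N6 bond order of 2.14. Does charge pass between the partners? The saddle point carries a net charge of 0.00 e on partner A at the transition state and a net charge of 0.00 e on partner B at the transition state.

Now the energy, which a sceptic asks for only once the structures are settled. What follows is electronic energy at ωB97X-D/def2-TZVP on geometries from B3LYP-D3(BJ)/def2-SVP in the gas phase wherever nothing else is named, with each barrier counted from the complex of the two partners. For the climb, the calculation arrives at a barrier in electronic energy above the complex of the two partners at ωB97X-D/def2-TZVP//B3LYP-D3(BJ)/def2-SVP in the gas phase that comes to 25.7 kcal/mol. The blind forecast of 18.0 kcal/mol for the barrier in electronic energy above the complex of the two partners at ωB97X-D/def2-TZVP//B3LYP-D3(BJ)/def2-SVP in the gas phase came out 7.7 kcal/mol too low. What does it cost to bend each partner into shape? The electronic distortion energy of partner A at B3LYP-D3(BJ)/def2-SVP in the gas phase, 17.4 kcal/mol, is larger than that of partner B, 8.4 kcal/mol. And where does the step end? The path closes with a reaction energy in electronic energy between the minima at the two ends of the path at ωB97X-D/def2-TZVP//B3LYP-D3(BJ)/def2-SVP in the gas phase that comes to -71.4 kcal/mol.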